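Read from the drawing, `C=[N:8]/[CH:1]=[C:9](/O)[C:7]#N>>O[C:9]#[CH:1].C=[N:8][C:7]#N` has a hydroxyl group and a cyano group side by side on C9, a single hydrogen on C1, and a methylene end doubly bonded to N8. In this step, as in every member of its class, a carbon-nitrogen bond forms, a carbon-carbon bond breaks, a carbon-nitrogen bond breaks and a carbon-carbon double bond becomes a triple bond; the members are steps that start from one molecule, all from a public data set and recomputed here. Membership goes by the changing bonds and by which of them share an atom, not by what else the molecule bears; the largest member has 10 non-hydrogen atoms. The reactant is one open chain: the methylene carbon, N8, C1, C9, C7 and the cyano nitrogen, with the hydroxyl oxygen as its one branch, on C9. C1 and C9 are joined by a double bond, and N8 is joined to C1 by a single bond. C7 is the carbon of the cyano group, held to C9 by a single bond. N8 and C7 share no bond in the reactant; C1 and C9 stand between them in the chain. In the step, N8-C7 forms and C9-C7 breaks, and the cyano group passes from C9 to N8. C1-N8 breaks in the same step, and the chain parts into two molecules. C9-C1 rises to a triple bond. At the saddle point, the reacting atoms N8, C1, C9 and C7 make up a ring of four atoms. The two molecules that result are `[CH:1]#[C:9]O`, where C9 bears the hydroxyl group beside the new triple bond and C1 bears its hydrogen, and `C=[N:8][C:7]#N`, where N8 bears the methylene carbon and C7. One level throughout, B3LYP-D3(BJ)/def2-SVP, geometries and harmonic frequencies included; 298.15 K, an ideal gas at 1 atm; in this class one molecule passes through the saddle point; each barrier is taken from the minimum at the reactant end of the path. A Gibbs free energy of activation adds to the electronic barrier the changes in zero-point energy, thermal enthalpy and, times minus the temperature, entropy. This step's barrier goes from 86.0 kcal/mol in electronic energy to 84.1 kcal/mol in free energy: by -1.9 kcal/mol. 50 of this class's steps give a median correction of -2.6 kcal/mol; their middle four fifths span -4.0 kcal/mol to -1.3 kcal/mol; the step told here lies inside that range. With 2.6 kcal/mol taken off, the electronic barrier met the barrier in free energy within 1.4 kcal/mol in at least four of five counted steps; the same serves for a further step of the class. On this step the rule predicts 83.4 kcal/mol, the calculation finds 84.1 kcal/mol, 0.7 kcal/mol away, inside the margin.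

How often such an estimate holds was counted on some computed cases of the class; for further cases it may hold less often.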